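The forecaster could see the drawn structures, the changing bonds, the level and the medium, but it could see no number from any calculation. Those structures are the starting point here. The reaction as drawn is `C[CH2:7][B-:8]1([N:9](C)[Cl:2])OCCO1>>C[CH2:7][N:9](C)[B:8]1OCCO1.[Cl-:2]`. As drawn, from left to right, this step is a shift of carbon from boron to nitrogen with loss of chloride. On the left, B8 is a four-coordinate boron with a formal negative charge. It holds the ethyl group through C7, the nitrogen N9 and the two oxygens of a five-membered ring that also contains two methylene carbons. N9 carries a methyl group and the chlorine Cl2. On the right, B8 is three-coordinate and neutral, N9 holds both the ethyl group and the methyl group, and chloride stands apart. Boron therefore ends with N9 and the two ring oxygens as its three neighbours. The five-membered ring and the methyl group on N9 appear unchanged on both sides of the arrow. The drawing shows three changes: C7-N9 forms, C7-B8 breaks and N9-Cl2 breaks.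

The forecaster reasoned that N9 would be electrophilic, with chlorine as a good leaving group. It reasoned that boron would be electron-rich in the reactant. It expected the ring oxygens and the nitrogen lone pair to stabilise the product, and it expected a strongly exothermic step. The forecaster judged that these features would ease the barrier. The large driving force and the good leaving group should give an early transition state. At that transition state C7-B8 should be moderately stretched, and N9-Cl2 should be lengthened as well. The forecaster guessed a value for each of these two lengths and for the barrier.

The calculation locates a saddle point with a single imaginary frequency of 341i cm-1, and the path has a single stage. Take the bond between the migrating carbon and boron, which starts with C7-B8 at 1.65 Å at the reactant end of the path. The optimised saddle point has C7-B8 at 1.77 Å at the transition state. The forecast of 1.95 Å for C7-B8 came out 0.18 Å too long. The nitrogen-chlorine bond comes next, with N9-Cl2 at 1.83 Å at the reactant end of the path, and the saddle point holds N9-Cl2 at 2.34 Å at the transition state. For this bond, the forecast of 2.20 Å for N9-Cl2 came out 0.14 Å too short, which counts as a hit. The bond that forms has two values of its own: C7-N9 at 2.32 Å and C7-N9 at 1.46 Å at the product end of the path. Within the motion across the saddle point, N9-Cl2 makes up 56% of the stretching of the three forming and breaking bonds in the imaginary mode, C7-N9 makes up 31% of the stretching of the three forming and breaking bonds in the imaginary mode, and C7-B8 makes up 13% of the stretching of the three forming and breaking bonds in the imaginary mode.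

The next question is how far each bond has travelled. Bond orders are Wiberg bond orders in the IAO basis and charges are IAO charges, at B3LYP-D3(BJ)/ma-def2-SVP (with p functions on hydrogen). The saddle point carries a bond order of 0.23 for C7-N9 at the transition state, a bond order of 0.64 for C7-B8 and a bond order of 0.42 for N9-Cl2. Between boron and nitrogen the computed value is a bond order of 0.99 for B8-N9. C7-N9 stands at 21% of its change in bond order, C7-B8 stands at 27% of its change in bond order, and N9-Cl2 stands at 53% of its change in bond order. On average the three forming and breaking bonds stand at 34% of their change in bond order. The blind forecast that the transition state would be early holds: the transition state is early. At the transition state, N9-Cl2 is further along than C7-N9, and at the transition state, C7-B8 is less advanced than N9-Cl2. Along the path N9-Cl2 changes before C7-N9, and along the path N9-Cl2 changes before C7-B8. For the leaving chlorine, the charges are -0.15 e on Cl2 at the reactant end of the path and -0.61 e on Cl2 at the transition state. For N9, they are -0.34 e on N9 at the reactant end of the path and -0.22 e on N9 at the transition state.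

Energies come next. Here the level is ωB97M-V/def2-TZVP//B3LYP-D3(BJ)/ma-def2-SVP (with p functions on hydrogen) in a conductor-like polarizable continuum model of tetrahydrofuran, energies are told in enthalpy and a barrier is measured from the reactant at its lowest located minimum, save where something else is named; the geometries were optimised in that medium too. For the whole step the calculation arrives at a reaction energy that comes to -63.8 kcal/mol in enthalpy between the separate, relaxed molecules of the two sides at ωB97M-V/def2-TZVP//B3LYP-D3(BJ)/ma-def2-SVP (with p functions on hydrogen) in a conductor-like polarizable continuum model of tetrahydrofuran. How strongly does the surrounding continuum act on the barrier? Going from the gas phase to a conductor-like polarizable continuum model of tetrahydrofuran at B3LYP-D3(BJ)/ma-def2-SVP (with p functions on hydrogen), both on the geometries optimised in a conductor-like polarizable continuum model of tetrahydrofuran, in electronic energy, lowers the barrier, counted from the reactant at its lowest located minimum, by 5.6 kcal/mol. Going from the gas phase to a conductor-like polarizable continuum model of water at B3LYP-D3(BJ)/ma-def2-SVP (with p functions on hydrogen), both on the geometries optimised in a conductor-like polarizable continuum model of tetrahydrofuran, in electronic energy, lowers the barrier, counted from the reactant at its lowest located minimum, by 6.9 kcal/mol. The final question is the height of the climb. With the saddle point and the minima on both sides kept as optimised at B3LYP-D3(BJ)/ma-def2-SVP (with p functions on hydrogen), the barrier in enthalpy above the reactant at its lowest located minimum in a conductor-like polarizable continuum model of tetrahydrofuran comes to 7.6 kcal/mol at B3LYP-D3(BJ)/ma-def2-SVP (with p functions on hydrogen), 10.2 kcal/mol at B3LYP-D3(BJ)/def2-TZVP, 14.0 kcal/mol at PBE0-D3(BJ)/def2-TZVP, 16.0 kcal/mol at ωB97X-D/def2-TZVP and 17.6 kcal/mol at ωB97M-V/def2-TZVP. The blind forecast of 13.0 kcal/mol for the barrier in enthalpy above the reactant at its lowest located minimum at ωB97M-V/def2-TZVP//B3LYP-D3(BJ)/ma-def2-SVP (with p functions on hydrogen) in a conductor-like polarizable continuum model of tetrahydrofuran came out 4.6 kcal/mol too low.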